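`C[C:9]1=[C:6](Cl)[CH2:5][O:8][S@:1](=O)[CH2:4]1>>C[C:9]([C:6](Cl)=[CH2:5])=[CH2:4].O=[S:1]=[O:8]`

`COC(=O)[C:6]1=[C:9](C)[CH2:4][S@:1](=O)[O:8][CH2:5]1>>COC(=O)[C:6]([C:9](C)=[CH2:4])=[CH2:5].O=[S:1]=[O:8]`

The pair shown is made of two reactions of a single class: each time, from left to right as drawn, a retro-hetero-Diels-Alder loss of sulfur dioxide from a sultine to a diene.

The single change between the two structures stands on C6: the chloro member carries a chlorine atom there, the methoxycarbonyl member a methoxycarbonyl group joined through its carbonyl carbon. The left-hand side of each reaction is one molecule, a ring of six atoms running C4, S1, O8, C5, C6, C9, with a double bond between C6 and C9, a methyl group on C9 and an exocyclic oxygen doubly bonded to S1. The right-hand side is two molecules: an open-chain diene with C4 and C5 as its methylene ends, and sulfur dioxide, which holds S1, O8 and the exocyclic oxygen. In both members C4-S1 breaks and C5-O8 breaks. C4-C9 rises to a double bond, C6-C5 rises to a double bond and O8-S1 rises to a double bond, while C9-C6 drops to a single bond. The varied group is bonded directly to C6 on both sides, and on the right-hand side C6 is an inner carbon of the diene. C6 is itself an atom whose bonds change, and its neighbour C5 is the carbon of the broken C5-O8. The broken C4-S1 lies further off, beyond C9.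

Which member has the lower, that is the more negative, reaction energy is said only for differences above 1.0 kcal/mol; gas phase and electronic energy are common to the four reaction energies; the same structures, those optimised at B3LYP-D3(BJ)/def2-SVP, are used at both levels; right-hand side less left-hand side, taken between the separate, relaxed molecules of the two sides: that is either member's reaction energy.

Taken at B3LYP-D3(BJ)/def2-SVP, the reaction energy is 16.5 kcal/mol in the chloro member's case and 16.9 kcal/mol in the methoxycarbonyl member's; with a difference of 0.4 kcal/mol no lower member is named.

At B3LYP-D3(BJ)/def2-TZVP, 6.1 kcal/mol is computed as the reaction energy of the chloro member, 7.4 kcal/mol as that of the methoxycarbonyl member: the chloro member is lower in reaction energy by 1.3 kcal/mol.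

Run the methoxycarbonyl member's reaction forwards and the chloro member's backwards, on paper: the energy of that exchange is the methoxycarbonyl member's reaction energy less the chloro member's.

The step from B3LYP-D3(BJ)/def2-SVP to B3LYP-D3(BJ)/def2-TZVP changes the reaction energy of the chloro member by -10.4 kcal/mol and that of the methoxycarbonyl member by -9.5 kcal/mol; the difference was +0.4 kcal/mol and becomes +1.3 kcal/mol: a change of 0.9 kcal/mol.

For 306 counted pairs from 266 reactions of the class, one reaction energy shifts by 10.7 kcal/mol and a pair's difference by 0.3 kcal/mol (median sizes); in eight pairs out of ten the difference changes by 0.9 kcal/mol at most; for the 159 pairs that can be ranked at B3LYP-D3(BJ)/def2-SVP, the ranking at B3LYP-D3(BJ)/def2-TZVP is the same in 130, reversed in none and too close to call in 29; the pairs counted for the class include this pair.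

In the case of one more pair from this class, take the difference at B3LYP-D3(BJ)/def2-TZVP to be its value at B3LYP-D3(BJ)/def2-SVP: within 0.9 kcal/mol of that value eight times out of ten; the lower member stays the lower in 130 of 159 pairs that can be ranked; single reaction energies are shifted at least twice as much, 10.7 kcal/mol against 0.3 kcal/mol in the median; the counts compare one setting with the other and give no verdict on either level.

For this pair the rule is off by 0.9 kcal/mol, a miss within the 0.9 kcal/mol that covers eight pairs in ten; no ranking can be given at B3LYP-D3(BJ)/def2-SVP; at B3LYP-D3(BJ)/def2-TZVP the chloro member is the lower.

How often such an estimate holds was counted on some computed cases of the class; for further cases it may hold less often.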